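`COC(=O)c1ccc([CH2:7][CH2:9][Se@:3](C)=[O:2])cc1`

Which bonds among H7, O2, C7, C9 and Se3 have to be made and broken? The labels in the reaction as drawn mark them: `COC(=O)c1ccc([CH2:7][CH2:9][Se@:3](C)=[O:2])cc1>>COC(=O)c1ccc([CH:7]=[CH2:9])cc1.C[Se:3][OH:2]`. As drawn, from left to right, this step is a selenoxide syn elimination.

The starting molecule is a benzene ring with two groups on opposite ring carbons. One is a methyl ester, its carbonyl carbon bonded straight to the ring. The other is a chain of two carbons. C7 is the chain carbon on the ring and carries two hydrogens, one of them H7. C9 is the next carbon out, with two hydrogens of its own and a bond to Se3. Se3 bears C9, a methyl group and O2, and O2 is drawn with a double bond to selenium. The drawing gives Se3 a defined configuration. O2 carries no hydrogen on the left-hand side.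

Two bonds break and one forms. H7-C7 breaks and H7-O2 forms. C9-Se3 breaks, and C7-C9 rises to a double bond. The ester, the ring and the methyl group on selenium carry no labels and stand the same on both sides.

One molecule on the left gives two on the right. The first is the ring with its ester and a new vinyl group: C7 bears the ring, one hydrogen and the double bond to C9, and C9 is a methylene end. The second is a selenium compound: Se3 bears its methyl group and O2, O2 bears the former H7 as a hydroxyl group, the selenium-oxygen bond is drawn single, and the configuration mark on selenium is gone.

B3LYP-D3(BJ)/def2-SVP for energies, geometries and harmonic frequencies alike, an ideal gas at 298.15 K and 1 atm; in this class one molecule passes through the saddle point, and barriers count from the reactant at its lowest located minimum. The Gibbs free energy of activation is the electronic barrier plus the changes in zero-point energy and thermal enthalpy, plus the entropy term, which is minus the temperature times the change in entropy. In electronic energy 17.7 kcal/mol, in free energy 13.8 kcal/mol: this reaction's correction comes to -3.9 kcal/mol. One molecule keeps its translation and nearly all its rotation: the entropy term alone comes to -0.1 kcal/mol. Four in five of 69 counted reactions of the class show a correction from -4.3 kcal/mol to -3.0 kcal/mol, median -3.6 kcal/mol; here it lies inside that range. Among these reactions a correction of -3.6 kcal/mol brought the electronic barrier to the one in free energy, within a margin of 0.7 kcal/mol, in at least four cases in five. What the median correction gives here, 14.1 kcal/mol, misses the computed 13.8 kcal/mol by 0.3 kcal/mol: inside the margin.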